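Start with what sits on the reacting atoms in `CO[c:1]1[cH:2][cH:5]o[cH:4]1.Clc1ccccc1[CH:8]=[O:7]>>CO[C:1]1=[CH:2][C@H:5]2O[C@@H:4]1[C@@H:8](c1ccccc1Cl)[O:7]2`. C1 carries the methoxy group and is bonded to C4, one of the two ring carbons beside the ring oxygen. C5 is the other one, and C2 stands between C1 and C5. C8 is the aldehyde carbon, and it carries a benzene ring with a chlorine on the neighbouring ring position. Two bonds must form: C4-C8 and C5-O7. C8-O7 drops to a single bond, and C1-C2 rises to a double bond. The step drawn here, read from left to right, is a hetero-Diels-Alder reaction of a diene with a heterodienophile. The reacting atoms form a ring of six atoms, and the transition state is endo.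

What would you expect from the structures alone? The forecaster reasoned that a carbonyl would be a poor dienophile. It thought the furan would be a reluctant diene because it would have to give up the stabilisation of its ring. The forecaster judged that the chlorine would make C8 somewhat more electrophilic and lower the barrier a little. The forecaster concluded that the two weaknesses would outweigh the chlorine. For the overall energy, the forecaster reasoned that two sigma bonds replacing two pi bonds would normally pay well. It expected three things to eat into that gain: the lost stabilisation of the furan ring, the strong carbonyl pi bond and the lost conjugation of the aryl ring with C8. It thought the methoxy group would still support the double bond between C1 and C2. It expected the balance to lie downhill.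

So how high is the climb? What follows is electronic energy at ωB97M-V/def2-TZVP on geometries from B3LYP-D3(BJ)/def2-SVP in the gas phase, with each barrier counted from the separated molecules, wherever nothing else is named. The calculation finds a 15.4 kcal/mol barrier at ωB97M-V/def2-TZVP//B3LYP-D3(BJ)/def2-SVP in the gas phase, in electronic energy, above the separated molecules. Turning to the height of that saddle point, the blind forecast of 23.0 kcal/mol for the barrier in electronic energy above the separated molecules at ωB97M-V/def2-TZVP//B3LYP-D3(BJ)/def2-SVP in the gas phase lies 7.6 kcal/mol over the calculated value.

Is that the only number you can quote for it? Go through the kinds of energy. With vibrations switched on, the first entry is a 16.9 kcal/mol barrier at ωB97M-V/def2-TZVP//B3LYP-D3(BJ)/def2-SVP in the gas phase, in electronic energy with zero-point energy, above the separated molecules. Next stands a 16.2 kcal/mol barrier at ωB97M-V/def2-TZVP//B3LYP-D3(BJ)/def2-SVP in the gas phase, in enthalpy, above the separated molecules. Free energy then brings a 30.8 kcal/mol barrier at ωB97M-V/def2-TZVP//B3LYP-D3(BJ)/def2-SVP in the gas phase, in free energy (harmonic, 1 atm), above the separated molecules.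

The treatment of low modes after Grimme gives each vibration an entropy between that of a harmonic oscillator and that of a free rotor, closer to the rotor the softer the vibration, while zero-point energy and enthalpy stay harmonic. That treatment yields a 31.6 kcal/mol barrier at ωB97M-V/def2-TZVP//B3LYP-D3(BJ)/def2-SVP in the gas phase, in free energy (low modes after Grimme, 1 atm), above the separated molecules. Change the standard state and you read a 28.9 kcal/mol barrier at ωB97M-V/def2-TZVP//B3LYP-D3(BJ)/def2-SVP in the gas phase, in free energy (harmonic, 1 M), above the separated molecules. The low-mode version of that state gives a 29.7 kcal/mol barrier at ωB97M-V/def2-TZVP//B3LYP-D3(BJ)/def2-SVP in the gas phase, in free energy (low modes after Grimme, 1 M), above the separated molecules.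

And from where do you count? The two partners can also start as a complex, and the calculation then has a 21.3 kcal/mol barrier at ωB97M-V/def2-TZVP//B3LYP-D3(BJ)/def2-SVP in the gas phase, in electronic energy, above the complex of the two partners. The same complex serves as the zero for a 24.2 kcal/mol barrier at ωB97M-V/def2-TZVP//B3LYP-D3(BJ)/def2-SVP in the gas phase, in free energy (harmonic, 1 M), above the complex of the two partners.

Where does the step lead? The step has a -5.8 kcal/mol reaction energy at ωB97M-V/def2-TZVP//B3LYP-D3(BJ)/def2-SVP in the gas phase, in electronic energy, between the separate, relaxed molecules of the two sides. The blind forecast of -6.0 kcal/mol for the reaction energy in electronic energy between the separate, relaxed molecules of the two sides at ωB97M-V/def2-TZVP//B3LYP-D3(BJ)/def2-SVP in the gas phase lies 0.2 kcal/mol under the calculated value and counts as a hit. The path shows a 0.2 kcal/mol reaction energy at ωB97M-V/def2-TZVP//B3LYP-D3(BJ)/def2-SVP in the gas phase, in electronic energy, between the minima at the two ends of the path. The geometry level shows an 8.1 kcal/mol reaction energy at B3LYP-D3(BJ)/def2-SVP in the gas phase, in electronic energy, between the minima at the two ends of the path.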